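What the forecaster could see was the drawn reaction, `[H]/N=[C:9](\N)[CH2:3][CH:1]=[O:8].[OH2:2]>>[H]/N=[C:9](\N)[CH:1]([OH:8])[CH2:3][OH:2]`, together with the bonds that change. What it could not see was any energy, any length or any bond order of the calculation. For the names, partner A is `[H]/N=[C:9](\N)[CH2:3][CH:1]=[O:8]`, which bears C1, C3, O8 and C9, and partner B is `[OH2:2]`, which bears O2 and H2.

The drawing alone says a good deal. In the starting aldehyde, the amidine carbon C9 sits on the methylene carbon C3, and C3 is joined to the aldehyde carbon C1. In the product, C9 sits on C1, and C3 carries a hydroxyl group. So the C3-C9 bond breaks and the C1-C9 bond forms. The C3-O2 bond forms as well. The O2-H2 bond breaks, and the O8-H2 bond forms. C1-O8 drops to a single bond. Three bonds form and two break in the same step.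

The forecaster reasoned that the nitrogen lone pairs next to the migrating carbon could steady it while it bridges the two backbone carbons. It thought that a proton arriving on the carbonyl oxygen would make the aldehyde carbon ready to receive the migrating group. Even so, the forecaster expected so many bond changes in a single step to be very costly. It argued that adding water to a carbonyl group without any help should already cost a lot, and that a carbon shift on top would cost still more. For the geometry, the forecaster pictured the migrating carbon roughly midway between its old and its new neighbour, so the breaking carbon-carbon bond should be clearly stretched. The incoming oxygen was expected to stand at about the same distance from the methylene carbon, since it would still carry its proton in part. The forecaster judged that bond breaking, bond making and proton transfer would all be partly done, and so it expected a central transition state.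

Now to the optimised saddle point, where the reacting atoms form a ring of six atoms. The bond that lets the amidine carbon go comes out with C3-C9 measuring 2.11 Å at the transition state, against C3-C9 measuring 1.52 Å at the reactant end of the path. On this length, the blind forecast of 2.10 Å for C3-C9 at the transition state is 0.01 Å shorter than the calculated value and counts as a hit. The water oxygen approaches the same carbon, and the structure has C3-O2 measuring 2.19 Å. The forecast of 2.10 Å for C3-O2 is 0.09 Å shorter than the calculated value and counts as a hit. The remaining contacts of the ring are C1-C9 measuring 1.72 Å, O8-H2 measuring 1.66 Å and O2-H2 measuring 1.02 Å. The migrating carbon thus lies further towards its new neighbour than the roughly midway position that the forecaster pictured.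

How far has each bond come? A word on terms: by bond order is meant the Wiberg bond order in the IAO basis, by charge the IAO charge, at B3LYP-D3(BJ)/def2-SVP. For the carbon shift, C3-C9 has covered 74% of the way to its product bond order at the transition state, and C1-C9 has covered 64% of the way to its product bond order. On the water side, C3-O2 has covered 26% of the way to its product bond order. For the proton, O8-H2 has covered 19% of the way to its product bond order, and O2-H2 has covered 20% of the way to its product bond order. As to the sequence, along the path C3-O2 lags behind C3-C9, and along the path C1-C9 changes before O8-H2. Over the whole set, the several forming and breaking bonds have made 41% of their change in bond order on average at the transition state. Regarding where the saddle point lies on the way, the blind forecast that the transition state would be central holds: this is a central transition state.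

What does all this cost? As a convention, energies are given in electronic energy at M06-2X/def2-TZVP//B3LYP-D3(BJ)/def2-SVP in the gas phase, unless something else is named, and a barrier is counted from the complex of the two partners. Splitting the climb between the two molecules, the 80.5 kcal/mol of electronic energy to distort partner A, the 1.5 kcal/mol of electronic energy to distort partner B and the electronic interaction energy of -22.0 kcal/mol between them add up to the barrier of 60.0 kcal/mol in electronic energy above the separated molecules at B3LYP-D3(BJ)/def2-SVP in the gas phase. The two ends of the path are linked by a reaction energy in electronic energy between the minima at the two ends of the path at M06-2X/def2-TZVP//B3LYP-D3(BJ)/def2-SVP in the gas phase that comes to -2.5 kcal/mol. With another functional the calculation returns a barrier of 71.6 kcal/mol in electronic energy above the complex of the two partners at ωB97M-V/def2-TZVP//B3LYP-D3(BJ)/def2-SVP in the gas phase. The reference value is a barrier of 71.9 kcal/mol in electronic energy above the complex of the two partners at M06-2X/def2-TZVP//B3LYP-D3(BJ)/def2-SVP in the gas phase. Set against it, the blind forecast of 58.0 kcal/mol for the barrier in electronic energy above the complex of the two partners at M06-2X/def2-TZVP//B3LYP-D3(BJ)/def2-SVP in the gas phase lies 13.9 kcal/mol under the calculated value.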